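Start with what you can read off the drawing, `[H]/N=[C:5](\[CH:6]=O)[CH:4](C)C`. C5 carries the imine nitrogen with its hydrogen. C6 is the carbon of a formyl group attached to C5. C4 is the other neighbour of C5, and it bears two methyl groups and H4. Here is the step as drawn: `[H]/N=[C:5](\[CH:6]=O)[CH:4](C)C>>C[C:4](C)=[C:5]=N.O=[CH2:6]`. What has to happen? C6-H4 forms, C4-H4 breaks, C5-C6 breaks, and C4-C5 rises to a double bond. The two products are `CC(C)=C=N` and `C=O`. At the transition state the reacting atoms form a ring of four atoms.

What would you have predicted from the structures alone? The forecaster judged a four-centre hydrogen transfer to be orbitally unfavourable, and it expected the barrier to pay for that. The forecaster reasoned that conjugation of the carbon-nitrogen double bond with the formyl group would stabilise the reactant. It reasoned that the two products would have no special stabilisation of their own. The forecaster concluded that the step would cost energy and that the transition state would be late. The forecaster argued that H4 would have to begin binding to C6 before C5-C6 could let go. It reasoned that a C6 turning saturated would weaken the bond to C5, and it expected the cleavage to lag. The forecaster pictured one concerted motion in a single stage over one saddle.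

Now follow the path, with all energies under one convention: barriers are counted from the minimum at the reactant end of the path; unless something else is named they are given in electronic energy, in the gas phase, at B3LYP-D3(BJ)/def2-SVP. For the bonds, by bond order is meant the Wiberg bond order in the IAO basis.

How far has H4 travelled from C4 toward C6 on the way up? At 23% of the stretch of the path in which the bonds change the electronic energy at B3LYP-D3(BJ)/def2-SVP in the gas phase is 67.3 kcal/mol above the minimum at the reactant end of the path, with C6-H4 at 1.44 Å (bond order 0.35), C4-H4 at 1.53 Å (0.51), C5-C6 at 1.53 Å (0.91). Where does the transition state lie? The transition state comes at 38% of the stretch of the path in which the bonds change. How high is that saddle? The calculation has an 82.5 kcal/mol barrier in electronic energy above the minimum at the reactant end of the path at ωB97M-V/def2-TZVP//B3LYP-D3(BJ)/def2-SVP in the gas phase. Beside it stands a 77.8 kcal/mol barrier in electronic energy above the minimum at the reactant end of the path at B3LYP-D3(BJ)/def2-SVP in the gas phase. The blind forecast of 65.0 kcal/mol for the barrier in electronic energy above the minimum at the reactant end of the path at B3LYP-D3(BJ)/def2-SVP in the gas phase lies 12.8 kcal/mol under the calculated value. As for its place along the reaction, the blind forecast that the transition state would be late does not hold: judged by how far the bond changes have come at the transition state, 58% on average (under 40% early, over 60% late), the transition state is central; the per cent of the stretch says where it lies on the way, which is another measure.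

Do C4-H4 and C6-H4 change one after the other? Along the path C4-H4 and C6-H4 change together. And C5-C6? The blind forecast that C6-H4 would change before C5-C6 along the path holds: along the path C5-C6 lags behind C6-H4.

Now keep your eye on C5-C6 and on C4-H4. At 76% of the stretch of the path in which the bonds change the electronic energy at B3LYP-D3(BJ)/def2-SVP in the gas phase is 63.4 kcal/mol above the minimum at the reactant end of the path, with C6-H4 at 1.12 Å (bond order 0.91), C4-H4 at 2.49 Å (0.00), C5-C6 at 1.88 Å (0.42). At 76% of that stretch the path is not yet at its end: the energy there lies 31.6 kcal/mol above the minimum at the product end of the path. The step carries a reaction energy of 31.8 kcal/mol in electronic energy between the minima at the two ends of the path at B3LYP-D3(BJ)/def2-SVP in the gas phase. And how many stages does the path have? The blind forecast that the path would run in one stage holds: the path has a single stage.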